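`FC(F)(F)c1ccc([N:1]=[N+:4]=[N-:7])cc1.C/[CH:2]=[CH:9]\CC#N`

The azide nitrogen N1 carries an aryl ring with a trifluoromethyl group para to it, and N7 is the unsubstituted terminal nitrogen. Across the cis double bond, C2 carries a methyl group and C9 a cyanomethyl chain. The step as drawn is `FC(F)(F)c1ccc([N:1]=[N+:4]=[N-:7])cc1.C/[CH:2]=[CH:9]\CC#N>>C[C@H:2]1[N:7]=[N:4][N:1](c2ccc(C(F)(F)F)cc2)[C@H:9]1CC#N`.

The step drawn here, read from left to right, is a 1,3-dipolar cycloaddition of an azide to an alkene.

Which bonds must change? N1-C9 and N7-C2 are the new bonds, while C9-C2 and N1-N4 each drop to a single bond. A five-membered ring closes through N1, N4, N7, C2 and C9.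

What should such a pair do? The forecaster thought the trifluoromethyl group should make the azide more electrophilic. It judged the alkene to be unactivated, with two alkyl substituents and a cyano group too remote for conjugation. It reasoned that a cis alkene would be harder for the dipole to approach than a terminal one. From this the forecaster concluded that the step should be slow and thermally driven. The forecaster expected the exchange of a pi bond and a dipole for two sigma bonds to be strongly exothermic, and it thought the lost stabilisation of the azide and the cis substituents would temper that.

How high is the climb? What follows is electronic energy at ωB97M-V/def2-TZVP on geometries from B3LYP-D3(BJ)/def2-SVP in the gas phase, with each barrier counted from the separated molecules, wherever nothing else is named. The calculation finds a barrier that comes to 19.0 kcal/mol in electronic energy above the separated molecules at ωB97M-V/def2-TZVP//B3LYP-D3(BJ)/def2-SVP in the gas phase. On that height, the blind forecast of 24.0 kcal/mol for the barrier in electronic energy above the separated molecules at ωB97M-V/def2-TZVP//B3LYP-D3(BJ)/def2-SVP in the gas phase was 5.0 kcal/mol too high.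

What becomes of this number in other kinds of energy? Zero-point energy is the vibrational energy that a molecule keeps even at absolute zero. With that term included, the saddle point stands at a barrier that comes to 20.0 kcal/mol in electronic energy with zero-point energy above the separated molecules at ωB97M-V/def2-TZVP//B3LYP-D3(BJ)/def2-SVP in the gas phase. Enthalpy gives a barrier that comes to 19.5 kcal/mol in enthalpy above the separated molecules at ωB97M-V/def2-TZVP//B3LYP-D3(BJ)/def2-SVP in the gas phase. Passing to free energy brings a barrier that comes to 33.9 kcal/mol in free energy (harmonic, 1 atm) above the separated molecules at ωB97M-V/def2-TZVP//B3LYP-D3(BJ)/def2-SVP in the gas phase. The treatment of the low modes then yields a barrier that comes to 34.6 kcal/mol in free energy (low modes after Grimme, 1 atm) above the separated molecules at ωB97M-V/def2-TZVP//B3LYP-D3(BJ)/def2-SVP in the gas phase. A change of standard state leads to a barrier that comes to 32.0 kcal/mol in free energy (harmonic, 1 M) above the separated molecules at ωB97M-V/def2-TZVP//B3LYP-D3(BJ)/def2-SVP in the gas phase. With both changes in place, the step has a barrier that comes to 32.7 kcal/mol in free energy (low modes after Grimme, 1 M) above the separated molecules at ωB97M-V/def2-TZVP//B3LYP-D3(BJ)/def2-SVP in the gas phase.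

What do other levels make of the same geometries? Keeping the structures of the saddle point and of the minima on both sides as B3LYP-D3(BJ)/def2-SVP gave them, the barrier in electronic energy above the separated molecules in the gas phase is 12.2 kcal/mol at B3LYP-D3(BJ)/def2-SVP, 21.4 kcal/mol at B3LYP/6-31G(d), 15.8 kcal/mol at M06-2X/6-31G(d), 12.6 kcal/mol at PBE0-D3(BJ)/def2-SVP and 19.0 kcal/mol at ωB97M-V/def2-TZVP. Taking the three other levels in turn, with B3LYP-D3(BJ)/def2-SVP as the reference, B3LYP/6-31G(d)//B3LYP-D3(BJ)/def2-SVP gives a barrier, counted from the separated molecules, that is 9.2 kcal/mol higher, in electronic energy in the gas phase. Then, with B3LYP-D3(BJ)/def2-SVP as the reference, M06-2X/6-31G(d)//B3LYP-D3(BJ)/def2-SVP gives a barrier, counted from the separated molecules, that is 3.6 kcal/mol higher, in electronic energy in the gas phase. Finally, with B3LYP-D3(BJ)/def2-SVP as the reference, PBE0-D3(BJ)/def2-SVP//B3LYP-D3(BJ)/def2-SVP moves the barrier, counted from the separated molecules, by no more than 0.4 kcal/mol, in electronic energy in the gas phase: the two values count as about the same.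

Where does the step lead? The path has a reaction energy of -25.9 kcal/mol in electronic energy between the minima at the two ends of the path at ωB97M-V/def2-TZVP//B3LYP-D3(BJ)/def2-SVP in the gas phase. The step shows a reaction energy of -21.4 kcal/mol in electronic energy between the minima at the two ends of the path at B3LYP-D3(BJ)/def2-SVP in the gas phase. The calculation reaches a reaction energy of -32.2 kcal/mol in electronic energy between the separate, relaxed molecules of the two sides at ωB97M-V/def2-TZVP//B3LYP-D3(BJ)/def2-SVP in the gas phase. The blind forecast of -25.0 kcal/mol for the reaction energy in electronic energy between the separate, relaxed molecules of the two sides at ωB97M-V/def2-TZVP//B3LYP-D3(BJ)/def2-SVP in the gas phase was 7.2 kcal/mol too high.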